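`C[C:4]1=[C:8](c2cccc(F)c2)[CH2:2][C:7](=[O:1])[CH2:9]1>>C[C:4]([C:8](c1cccc(F)c1)=[CH2:2])=[CH2:9].[C-:7]#[O+:1]`

`C[C:4]1=[C:8](c2ncco2)[CH2:2][C:7](=[O:1])[CH2:9]1>>C[C:4]([C:8](c1ncco1)=[CH2:2])=[CH2:9].[C-:7]#[O+:1]`

The pair shown is made of two reactions of a single class: each time, from left to right as drawn, a cheletropic loss of carbon monoxide from a cyclic ketone to a diene.

Both reactions start from the same kind of five-membered ring, made of C2, C7, C9, C4 and C8, with O1 on C7, a double bond at C8-C4 and a methyl group on C4. Both also give the same small molecule, carbon monoxide, built from C7 and O1. In the 3-fluorophenyl member and in the oxazol-2-yl member alike, the left-hand side is one ring ketone and the right-hand side is two molecules: an open-chain diene and carbon monoxide. C2-C7 and C9-C7 break, and this cuts C7 out of the ring with O1 on it. C2-C8 rises to a double bond, and so does C4-C9. C8-C4 drops to a single bond, and C7-O1 rises to a triple bond.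

The group on C8 is what separates the two. In the 3-fluorophenyl member it is a benzene ring bearing fluorine; in the oxazol-2-yl member it is an oxazole ring, joined through the carbon between its nitrogen and its oxygen. On the left-hand side this group sits on C8, next to C2, the atom that loses its bond to C7. On the right-hand side it sits on C8 as well, an inner carbon of the diene and an atom of both C2-C8 and C8-C4.

A reaction energy is, for both members, the difference between the separate, relaxed molecules of the two sides, left-hand side subtracted from right-hand side; reaction energies are ranked with their signs, the more negative being the lower, and not ranked at 1.0 kcal/mol or less apart; the reaction energies compared are electronic ones, for the gas phase; at neither level is a structure relaxed again: reactants and products stand as optimised at B3LYP-D3(BJ)/def2-SVP.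

Taken at B3LYP-D3(BJ)/def2-SVP, the reaction energy is 32.8 kcal/mol in the 3-fluorophenyl member's case and 35.8 kcal/mol in the oxazol-2-yl member's; the difference comes to 3.0 kcal/mol, and the lower value belongs to the 3-fluorophenyl member.

The 3-fluorophenyl member's reaction energy at ωB97M-V/def2-TZVP amounts to 26.7 kcal/mol, the oxazol-2-yl member's to 29.1 kcal/mol; the two differ by 2.4 kcal/mol, with the 3-fluorophenyl member the lower.

The difference, the oxazol-2-yl member's reaction energy less the 3-fluorophenyl member's, is what a formal exchange would cost or give: the oxazol-2-yl member's reaction forwards together with the 3-fluorophenyl member's backwards.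

The step from B3LYP-D3(BJ)/def2-SVP to ωB97M-V/def2-TZVP changes the reaction energy of the 3-fluorophenyl member by -6.1 kcal/mol and that of the oxazol-2-yl member by -6.7 kcal/mol; the difference reads +3.0 kcal/mol at B3LYP-D3(BJ)/def2-SVP and +2.4 kcal/mol at ωB97M-V/def2-TZVP and so changes by 0.6 kcal/mol.

Within the class (320 counted pairs from 264 reactions), a pair's difference changes by a median of 0.5 kcal/mol, against 4.5 kcal/mol for a reaction energy alone, both as sizes; in eight pairs out of ten the change is 1.1 kcal/mol or less; a lower member can be named at B3LYP-D3(BJ)/def2-SVP in 192 pairs: at ωB97M-V/def2-TZVP the same member is lower in 148, the other in none, and the call is too close in 44; this pair was itself counted for the class.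

If a further pair from the class is to be judged, the difference at B3LYP-D3(BJ)/def2-SVP is kept as the estimate at ωB97M-V/def2-TZVP, with 1.1 kcal/mol either way covering eight cases out of ten; the ranking is kept in 148 of 192 ranked pairs; single reaction energies are shifted at least twice as much, 4.5 kcal/mol against 0.5 kcal/mol in the median; the counts compare one setting with the other and give no verdict on either level.

In this pair the difference changes by 0.6 kcal/mol, within the rule's 1.1 kcal/mol; the ranking is the same both times: the 3-fluorophenyl member lies lower at B3LYP-D3(BJ)/def2-SVP and at ωB97M-V/def2-TZVP.

How often such an estimate holds was counted on some computed cases of the class; for further cases it may hold less often.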